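The forecaster thought of the separated charges on seeing the structures. The reaction as drawn is `c1ccccc1O[C@:8]([O-:6])(OC(C)(C)C)[NH2+:9][C@@H](C(N[C@@H]([C@@H]1[C@H]([C@H]([C@@H](O1)n1ccc(=O)[nH]c1=O)O)O)C(O)=O)=O)[C@@H](C=C)C.c1[nH:11][c:5](ccc1)=[O:3]>>[C@@:8]([NH:9][C@H]([C@H](C)C=C)C(N[C@@H]([C@H]1O[C@H]([C@@H]([C@@H]1O)O)n1c(=O)[nH]c(=O)cc1)C(=O)O)=O)([OH:6])(OC(C)(C)C)Oc1ccccc1.[n:11]1[c:5]([OH:3])cccc1`. The change drawn is a proton relay through 2-pyridone which converts a zwitterionic tetrahedral adduct into the neutral one.

What can be read off the drawings? In the substrate N9 carries H9 and a positive charge. Its neighbour C8 carries O6 with a negative charge, a phenoxy group and a tert-butoxy group. In the pyridone H11 is bonded to N11, and O3 is double-bonded to C5, the ring carbon next to N11. In the products the former H11 is bonded to O6, the former H9 is bonded to O3, and C5 carries a hydroxyl group. O6-H11 and H9-O3 form; N9-H9 and N11-H11 break. The alkene end, the five-membered sugar ring and the uracil ring carry none of these bonds.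

What barrier would the structures suggest? The forecaster reasoned that separated charges in the gas phase should lie very high in energy. Their collapse should then be strongly downhill, even after the pyridone's cost of changing tautomer. The forecaster concluded that a step this far downhill from a shallow zwitterionic well should have a barrier to match.

How far should H9 have moved at the transition state? The forecaster expected H11 to reach O6 before H9 left N9. The movement of H11 should make O3 far more basic, and O3 should then pull H9 off N9. The forecaster pictured a transition state early with respect to H9. N9-H9 should be only moderately stretched, and H9-O3 should be long, so that H9 would remain closer to N9 than to O3.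

How high is the climb? The geometries and energies are those of a neural network potential named OrbMol v2. Barriers count from the minimum on the reactant side, in gas-phase electronic energy; at the start of the path the molecules lie together as a single complex. For the step as a whole the calculation gives a reaction energy of -1.9 kcal/mol, between the path's two minima, with the products still together as one complex. At this level, and between these minima, the step is less downhill than the forecaster expected. The saddle point comes out at a barrier of 5.8 kcal/mol. The blind guess of 3.0 kcal/mol for the barrier lies 2.8 kcal/mol under the calculated value. The barrier is counted from a single arrangement and conformer of the partners, and a lower one is not ruled out.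

Where does H11 stand at the saddle point? The reactant side has N11-H11 of length 1.05 Å in the path's first minimum. The transition state has an N11-H11 distance of 1.29 Å at the transition state, beside O6-H11 at 1.19 Å at the saddle. The product side has an O6-H11 distance of 1.00 Å at the path's end. Wiberg bond orders were taken from GFN2-xTB. In those terms the saddle point shows N11-H11 with a bond order of 0.41 at the saddle point and O6-H11 with a bond order of 0.46. Two carbon-oxygen bonds carry numbers of their own there: C8-O6 with a bond order of 1.14 and O3-C5 with a bond order of 1.33.

And the bond that breaks at N9? The reactant side shows N9-H9 at 1.05 Å at the path's start, and the saddle point shows N9-H9 measuring 1.22 Å at the transition state. The guess of 1.17 Å for N9-H9 is 0.05 Å shorter than the calculated value. Its bond order gives N9-H9 with a bond order of 0.52. Across the two bonds that break, N11-H11 at the transition state, 1.29 Å, is longer than N9-H9, 1.22 Å.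

What remains is the bond that forms at O3. The product side has H9-O3 of length 0.99 Å in the path's last minimum. The transition state has H9-O3 with a bond order of 0.35 at the transition state, and its geometry gives H9-O3 of length 1.29 Å at the transition state. The forecast of 1.42 Å for H9-O3 is 0.13 Å longer than the calculated value. The potential was trained to match ωB97M-V with def2-TZVPD. The energy of the saddle point was lowered by three tenths of a kcal/mol, a shift fitted to DFT on like steps. Zero-point energy is missing from the electronic energies, and a hydrogen moves in this step.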